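A: Start from the drawing, `N[CH:6](CO[C:7](O)=[CH2:1])[NH2:3]`. C6 bears two amino groups, the hydrogen H6 and a methylene group that leads through an ether oxygen to C7. C7 carries a hydroxyl group as well and is doubly bonded to the terminal methylene carbon C1. N3 is one of the two amino nitrogens on C6, and H3 sits on it.

B: And the product?

A: `[H]/[N:3]=[C:6](\N)CO[CH:7](O)[CH3:1]`. The former H6 now sits on C7 and the former H3 on C1. Two bonds form, C7-H6 and C1-H3. Two bonds break, C6-H6 and N3-H3.

B: What happens to the heavy-atom bonds between those centres?

A: C6-N3 rises to a double bond. C7-C1 drops to a single bond. The second amino group on C6, the hydroxyl group on C7 and the ether link between the two ends are drawn the same on both sides.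

B: So two hydrogens pass from one end of the chain to the other. What do the reacting atoms look like at the saddle point?

A: They form a ring of six atoms there: C6, H6, C7, C1, H3 and N3.

B: Where were the geometries found?

A: The saddle point and the minima on both sides were optimised at B3LYP-D3(BJ)/def2-SVP in the gas phase. Every other level is a single point on those structures.

B: Then the open questions. How high is the barrier, and by how much does the number differ once another level evaluates the same structures? Fix the convention before any number.

A: For everything below, energies are given in electronic energy at B3LYP-D3(BJ)/def2-SVP in the gas phase, unless something else is named, and a barrier is counted from the minimum at the reactant end of the path.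

B: Begin with the dispersion term. What does it do here?

A: The computed answer is that at B3LYP-D3(BJ)/def2-SVP, in electronic energy, the D3(BJ) dispersion term lowers the barrier, counted from the minimum at the reactant end of the path, by 1.2 kcal/mol.

B: What do the two remaining levels do to the barrier?

A: For one of them, set against B3LYP-D3(BJ)/def2-SVP, M06-2X/def2-TZVP//B3LYP-D3(BJ)/def2-SVP raises the barrier, counted from the minimum at the reactant end of the path, by 9.4 kcal/mol, both in electronic energy in the gas phase.

B: And the second of them?

A: There, set against B3LYP-D3(BJ)/def2-SVP, ωB97M-V/def2-TZVP//B3LYP-D3(BJ)/def2-SVP raises the barrier, counted from the minimum at the reactant end of the path, by 7.4 kcal/mol, both in electronic energy in the gas phase.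

B: What about the barriers themselves?

A: In full, with the saddle point and the minima on both sides kept as optimised at B3LYP-D3(BJ)/def2-SVP, the barrier in electronic energy above the minimum at the reactant end of the path in the gas phase comes to 54.9 kcal/mol at B3LYP-D3(BJ)/def2-SVP, 56.1 kcal/mol at B3LYP/def2-SVP, 64.3 kcal/mol at M06-2X/def2-TZVP and 62.3 kcal/mol at ωB97M-V/def2-TZVP.

B: That leaves the reaction energies. What separates the two minima at the geometry's own level?

A: The calculation finds a -17.2 kcal/mol reaction energy in electronic energy between the minima at the two ends of the path at B3LYP-D3(BJ)/def2-SVP in the gas phase.

B: With the dispersion term left out?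

A: Then it is a -17.4 kcal/mol reaction energy in electronic energy between the minima at the two ends of the path at B3LYP/def2-SVP//B3LYP-D3(BJ)/def2-SVP in the gas phase.

B: And the remaining two levels?

A: One yields a -14.4 kcal/mol reaction energy in electronic energy between the minima at the two ends of the path at M06-2X/def2-TZVP//B3LYP-D3(BJ)/def2-SVP in the gas phase.

B: The other one?

A: It comes to a -15.1 kcal/mol reaction energy in electronic energy between the minima at the two ends of the path at ωB97M-V/def2-TZVP//B3LYP-D3(BJ)/def2-SVP in the gas phase.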